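`COC(=O)[C:2]1=[C:4](c2cc(F)cc(F)c2)[C@@H:1]2O[C@H:6]1[CH:3]=[CH:5]2`

The ester group sits on C2 and a difluorophenyl ring on C4 in the step `COC(=O)[C:2]1=[C:4](c2cc(F)cc(F)c2)[C@@H:1]2O[C@H:6]1[CH:3]=[CH:5]2>>COC(=O)[c:2]1[c:4](-c2cc(F)cc(F)c2)[cH:1]o[cH:6]1.[CH:5]#[CH:3]`. C2 and C4 are the two ends of the substituted double bond, and each is joined to a bridgehead: C2 to C6, C4 to C1. The bridgeheads C1 and C6 carry one hydrogen each and share the bridging oxygen, while C3 and C5, the other two alkene carbons, carry hydrogen alone. As drawn, from left to right, this step is a retro-Diels-Alder loss of an alkyne from a 7-oxanorbornadiene to a furan.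

Two bonds break, C1-C5 and C6-C3. C3 and C5 leave as the alkyne, and the remaining five-membered ring holds C1, C2, C4, C6 and the oxygen. In that ring C4-C2 drops to a single bond, while C1-C4 and C2-C6 rise to double bonds; outside it, C3-C5 rises to a triple bond.

The saddle point of this step and the minima on both sides were optimised at B3LYP-D3(BJ)/def2-SVP, and each other level named below is a single point on those geometries. What does the change from the geometry's own level to each other level do to the barrier? How high is the barrier at each level, and how large is the reaction energy?

For the energies that now come, barriers are counted from the reactant at its lowest located minimum; unless something else is named they are given in electronic energy, in the gas phase, at B3LYP-D3(BJ)/def2-SVP. The shifts come level by level, and the two levels that share a functional stand next to each other at the end. To begin, in electronic energy in the gas phase, the change from B3LYP-D3(BJ)/def2-SVP to M06-2X/6-31G(d)//B3LYP-D3(BJ)/def2-SVP raises the barrier, counted from the reactant at its lowest located minimum, by 3.2 kcal/mol. For the next single point, in electronic energy in the gas phase, the change from B3LYP-D3(BJ)/def2-SVP to PBE0-D3(BJ)/def2-SVP//B3LYP-D3(BJ)/def2-SVP raises the barrier, counted from the reactant at its lowest located minimum, by 5.6 kcal/mol. With the first of the two basis sets on one functional, in electronic energy in the gas phase, the change from B3LYP-D3(BJ)/def2-SVP to ωB97X-D/6-311+G(d,p)//B3LYP-D3(BJ)/def2-SVP raises the barrier, counted from the reactant at its lowest located minimum, by 5.4 kcal/mol. With the second basis set on that same functional, in electronic energy in the gas phase, the change from B3LYP-D3(BJ)/def2-SVP to ωB97X-D/def2-TZVP//B3LYP-D3(BJ)/def2-SVP raises the barrier, counted from the reactant at its lowest located minimum, by 4.9 kcal/mol.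

Now the barriers themselves, in the same order of levels, with the geometry's own level at the head. Across the five levels, the barrier in electronic energy above the reactant at its lowest located minimum in the gas phase, always with the saddle point and the minima on both sides as optimised at B3LYP-D3(BJ)/def2-SVP, comes to 38.7 kcal/mol at B3LYP-D3(BJ)/def2-SVP, 41.9 kcal/mol at M06-2X/6-31G(d), 44.2 kcal/mol at PBE0-D3(BJ)/def2-SVP, 44.0 kcal/mol at ωB97X-D/6-311+G(d,p) and 43.5 kcal/mol at ωB97X-D/def2-TZVP.

The remaining question concerns the two ends of the step: the reactant on one side, the furan and the alkyne as separate molecules on the other. The step carries a reaction energy of 19.0 kcal/mol in electronic energy between the separate, relaxed molecules of the two sides at B3LYP-D3(BJ)/def2-SVP in the gas phase. The next two levels give a reaction energy of 20.5 kcal/mol in electronic energy between the separate, relaxed molecules of the two sides at M06-2X/6-31G(d)//B3LYP-D3(BJ)/def2-SVP in the gas phase and a reaction energy of 28.0 kcal/mol in electronic energy between the separate, relaxed molecules of the two sides at PBE0-D3(BJ)/def2-SVP//B3LYP-D3(BJ)/def2-SVP in the gas phase. The two levels that share a functional give a reaction energy of 19.1 kcal/mol in electronic energy between the separate, relaxed molecules of the two sides at ωB97X-D/6-311+G(d,p)//B3LYP-D3(BJ)/def2-SVP in the gas phase and a reaction energy of 17.7 kcal/mol in electronic energy between the separate, relaxed molecules of the two sides at ωB97X-D/def2-TZVP//B3LYP-D3(BJ)/def2-SVP in the gas phase.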